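`COc1ccc([N+:4]([BH3-:8])=[CH2:5])cc1>>COc1ccc([N:4]([BH2:8])[CH3:5])cc1`

`Fc1ccc([N+:4]([BH3-:8])=[CH2:5])cc1>>Fc1ccc([N:4]([BH2:8])[CH3:5])cc1`

The two reactions shown share their class: either one, taken from left to right as drawn, is a hydride shift from boron to carbon in the Lewis adduct of a borane and an imine.

Single change between the two: the 4-methoxyphenyl member has a methoxy group on the ring where the 4-fluorophenyl member has a fluorine atom. On both sides of each reaction that group is further off: it stands on the ring carbon para to the one bonded to N4, on none of the atoms whose bonds change and next to none of them.

Everything else in these notes goes for both members. Left-hand side: the adduct. N4 carries the ring, a double bond to the methylene carbon C5, and the boron B8, with a formal plus charge on N4 and a formal minus charge on B8. B8 holds H8 and two further hydrogens. Right-hand side: an uncharged amine, with N4 bearing a methyl group built on C5 and a boron B8 that keeps two hydrogens. Now for the bonds. The right-hand side has one bond that the left-hand side lacks: H8-C5 forms, which puts H8 on C5. B8-H8 breaks. C5-N4 drops to a single bond, and both formal charges are gone.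

Either member's reaction energy is a difference between the reactant and the product, each at its lowest located minimum: right-hand side less left-hand side; the four reaction energies are electronic energies, computed at B3LYP-D3(BJ)/def2-SVP; lower means further towards the negative; at 1.0 kcal/mol or less apart, two reaction energies are too close to call; in the solvent model no structure is relaxed again: reactants and products stand as optimised in the gas phase.

In the gas phase the 4-methoxyphenyl member shows a reaction energy of -30.4 kcal/mol, the 4-fluorophenyl member one of -31.8 kcal/mol; the difference comes to 1.4 kcal/mol, and the lower value belongs to the 4-fluorophenyl member.

The 4-methoxyphenyl member's reaction energy in a conductor-like polarizable continuum model of acetonitrile amounts to -24.4 kcal/mol, the 4-fluorophenyl member's to -25.6 kcal/mol: the 4-fluorophenyl member is lower in reaction energy by 1.2 kcal/mol.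

The difference, the 4-fluorophenyl member's reaction energy less the 4-methoxyphenyl member's, is what a formal exchange would cost or give: the 4-fluorophenyl member's reaction forwards together with the 4-methoxyphenyl member's backwards.

The 4-methoxyphenyl member's reaction energy shifts by +6.0 kcal/mol between the gas phase and the conductor-like model of acetonitrile; the 4-fluorophenyl member's shifts by +6.2 kcal/mol; the difference was -1.4 kcal/mol and becomes -1.2 kcal/mol: a change of 0.2 kcal/mol.

In this class, where 130 pairs of 95 reactions are counted, a pair's difference changes by a median of 0.6 kcal/mol, against 5.9 kcal/mol for a reaction energy alone, both as sizes; in eight pairs out of ten the change is 1.0 kcal/mol or less; for the 86 pairs that can be ranked in the gas phase, the ranking in the conductor-like model of acetonitrile is the same in 75, reversed in none and too close to call in 11; this pair is one of the pairs counted for the class.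

For a pair of the class that was not counted, the difference in the gas phase is kept as the estimate in the conductor-like model of acetonitrile, with 1.0 kcal/mol either way covering eight cases out of ten; in 75 of the 86 ranked pairs the lower member stays the same; one reaction energy alone shifts by 5.9 kcal/mol in the median, at least double the 0.6 kcal/mol of a difference; the counts compare one setting with the other and give no verdict on the continuum model.

For this pair the rule is off by 0.2 kcal/mol, a miss within the 1.0 kcal/mol that covers eight pairs in ten; in the gas phase as in the conductor-like model of acetonitrile, the lower reaction energy belongs to the 4-fluorophenyl member.

How often such an estimate holds was counted on some computed cases of the class; for further cases it may hold less often.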